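`C[NH:1]C.C[C:8](C)(C)[C:6]#N`

On the nitrogen N1 of the amine sit two methyl groups and the hydrogen H1, and on the quaternary carbon C8 of the nitrile sit three methyl groups and the cyano group, joined through its carbon C6. The reaction as drawn is `C[NH:1]C.C[C:8](C)(C)[C:6]#N>>C[CH:8](C)C.C[N:1](C)[C:6]#N`. Read from these structures, the cyano group and the hydrogen exchange partners: C8-H1 forms and C6-N1 forms, N1-H1 breaks and C8-C6 breaks. The reacting atoms make up a ring of four atoms at the transition state. The products are `CC(C)C` and `CN(C)C#N`.

The forecaster reasoned that a neutral exchange through one cyclic transition state would be costly. It thought that C8 would be a poor acceptor for a proton as a tertiary centre. It reasoned that the proton transfer would be reluctant because N1-H1 should be of low acidity. The forecaster pictured an attack of N1 at C6 as the natural entry. That attack should lengthen C8-C6 and then break it. Negative character would then build up on C8. Only then would C8 be expected to pull H1 away from N1. The forecaster concluded that C8-C6 would change before C8-H1 and that the path would run in two stages. The forecaster judged that the transition state would be central because bond breaking should dominate the saddle.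

In what follows, the level is B3LYP-D3(BJ)/def2-SVP in the gas phase and the energies are given in electronic energy, unless something else is named; a barrier is counted from the complex of the two partners. Throughout, by bond order is meant the Wiberg bond order in the IAO basis, by charge the IAO charge.

Attention goes to C6 and its two bonds, C6-N1 and C8-C6: 50% into the stretch of the path in which the bonds change, the electronic energy at B3LYP-D3(BJ)/def2-SVP in the gas phase stands at 72.4 kcal/mol above the complex of the two partners; C8-H1 is 2.16 Å long (bond order 0.01), C6-N1 is 1.59 Å long (0.67), N1-H1 is 1.02 Å long (0.85), C8-C6 is 1.99 Å long (0.65). Where does the transition state lie? The transition state comes at 70% of the stretch of the path in which the bonds change. For the height of this saddle point, the calculation gives a barrier in electronic energy above the complex of the two partners at ωB97M-V/def2-TZVP//B3LYP-D3(BJ)/def2-SVP in the gas phase that comes to 98.0 kcal/mol. The path's own profile carries a barrier in electronic energy above the complex of the two partners at B3LYP-D3(BJ)/def2-SVP in the gas phase that comes to 92.2 kcal/mol. The blind forecast of 62.0 kcal/mol for the barrier in electronic energy above the complex of the two partners at B3LYP-D3(BJ)/def2-SVP in the gas phase lies 30.2 kcal/mol under the calculated value. As to the position of the saddle point, the blind forecast that the transition state would be central holds: judged by how far the bond changes have come at the transition state, 53% on average (under 40% early, over 60% late), the transition state is central; the per cent of the stretch says where it lies on the way, which is another measure.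

Do the bonds change together or one after the other? Along the path C6-N1 changes before C8-H1. For the two bonds to H1, along the path N1-H1 and C8-H1 change together. Turning to C8-C6 and C8-H1, the blind forecast that C8-C6 would change before C8-H1 along the path has the numbers leaning in its favour: the bond orders put C8-C6 ahead, though the lead is not wide enough on every measure for a firm call. The forecast that the path would run in two stages does not hold: the path runs in one stage.

Next the attention moves to H1, between N1 and C8: 75% into the stretch of the path in which the bonds change, the electronic energy at B3LYP-D3(BJ)/def2-SVP in the gas phase stands at 80.7 kcal/mol above the complex of the two partners; C8-H1 is 1.32 Å long (bond order 0.54), C6-N1 is 1.45 Å long (0.96), N1-H1 is 1.41 Å long (0.23), C8-C6 is 2.24 Å long (0.14). The point at 75% of that stretch is not the path's end: its energy stands 76.3 kcal/mol above the minimum at the product end of the path. The calculation finds a 4.4 kcal/mol reaction energy in electronic energy between the minima at the two ends of the path at B3LYP-D3(BJ)/def2-SVP in the gas phase.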